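`C/[C:7](c1cccc(F)c1)=[S+:4]\[O-:1].FC(F)(F)[C:3]#[CH:5]`

The question is which bonds change when these two molecules combine, and how the computed barrier of this step stands in its class.

In the sulfine, the reacting carbon C7 carries a methyl group and a meta-fluorophenyl group and is doubly bonded to S4, which bears O1. In the alkyne, C3 carries a trifluoromethyl group and C5 carries a hydrogen. The reaction as drawn is `C/[C:7](c1cccc(F)c1)=[S+:4]\[O-:1].FC(F)(F)[C:3]#[CH:5]>>C[C@:7]1(c2cccc(F)c2)[S:4][O:1][CH:5]=[C:3]1C(F)(F)F`. As drawn, from left to right, this step is a 1,3-dipolar cycloaddition of a sulfine (a thiocarbonyl oxide) to an alkyne. This sulfine has two forms, and this step starts from the one with the larger group on carbon across from the oxygen; its barrier and reaction energy count from that form alone.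

Two bonds form, and each joins one molecule to the other. C7-C3 forms between the sulfine carbon and the alkyne carbon that bears the trifluoromethyl group. O1-C5 forms between the sulfine oxygen and the alkyne carbon that bears the hydrogen. C7-S4 drops to a single bond. C3-C5, a triple bond in the alkyne, is a double bond in the product. The drawing of the sulfine puts a positive charge on S4 and a negative charge on O1; the drawing of the product has neither charge, and S4 there has two single bonds, one to C7 and one to O1. At the saddle point the reacting atoms form a ring of five atoms. The product ring runs C7, S4, O1, C5, C3 and back to C7. In the product, C7 bears four different groups: methyl, the meta-fluorophenyl group, S4 and C3. The drawing gives this carbon one configuration.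

One level serves throughout, B3LYP-D3(BJ)/def2-SVP, and the energies are electronic; no structure was relaxed in a solvent model: each such model acts on the gas-phase geometries as they are; each barrier stands above the separated molecules. The barrier of this step is 6.8 kcal/mol in the gas phase, 10.1 kcal/mol in a conductor-like polarizable continuum model of acetonitrile, a shift of +3.3 kcal/mol with the change of medium. In the class as counted, 695 steps, this change of medium moves the barrier by +3.1 kcal/mol in the median; +1.5 kcal/mol to +4.2 kcal/mol covers eight of ten steps; this step, itself counted, lies within that span. Where a further step of this class comes in, to get the barrier in the conductor-like model of acetonitrile, add 3.1 kcal/mol to the one in the gas phase; the margin on that is 1.6 kcal/mol, the span's greatest distance from the median; that margin is on the change of medium alone; more than half of the median shift is margin here (1.6 kcal/mol of 3.1 kcal/mol): the direction carries to a further step, the size much less so. With this step's own numbers the rule reads 6.8 kcal/mol plus 3.1 kcal/mol, or 9.9 kcal/mol, beside 10.1 kcal/mol computed in the conductor-like model of acetonitrile; the two lie 0.2 kcal/mol apart, inside the margin; with nothing added the gap would be 3.3 kcal/mol. The def2-SVP basis is too small for the bonds of oxidised sulfur. On the same geometries the more reliable ωB97M-V/def2-TZVP gives this step a gas-phase barrier of 17.5 kcal/mol.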